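`CC[C:8]([CH:6]=[CH2:2])=[CH2:1].Clc1ccccc1[CH:7]=[O:4]`

The bonds to be made are C1-C7 and C2-O4, in the reaction `CC[C:8]([CH:6]=[CH2:2])=[CH2:1].Clc1ccccc1[CH:7]=[O:4]>>CC[C:8]1=[CH:6][CH2:2][O:4][C@H:7](c2ccccc2Cl)[CH2:1]1`. C1 and C2 are the methylene ends of the diene unit, C7 is the aldehyde carbon, which bears the chlorinated aryl ring, and O4 is its oxygen. No bond is drawn as breaking outright. C1-C8, C6-C2 and C7-O4 each drop to a single bond, and C8-C6 rises to a double bond. The ethyl group stays on C8 throughout. As drawn, from left to right, this step is a hetero-Diels-Alder reaction of a diene with a heterodienophile. The product ring holds six atoms, C1, C7, O4, C2, C6 and C8, and carries its one remaining double bond between C8 and C6. The saddle point between the two ends is an exo one, with the reacting atoms in a ring of six.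

What, then, is the barrier of this step? From which point on the path is it counted, and how far does the figure move when the same structures go to other levels?

For the numbers that come, here the level is ωB97M-V/def2-TZVP//B3LYP-D3(BJ)/def2-SVP in the gas phase, energies are told in electronic energy and a barrier is measured from the separated molecules, save where something else is named. On that footing the exo saddle point carries a 23.5 kcal/mol barrier at ωB97M-V/def2-TZVP//B3LYP-D3(BJ)/def2-SVP in the gas phase, in electronic energy, above the separated molecules. That count starts from the two molecules apart. At the reactant end of the path, though, the two partners sit in a complex, and that minimum is a starting point of its own. From it the climb comes out as a 26.4 kcal/mol barrier at ωB97M-V/def2-TZVP//B3LYP-D3(BJ)/def2-SVP in the gas phase, in electronic energy, above the complex of the two partners. The distance between the two zeros can also be stated directly: counted from the complex of the two partners the barrier in electronic energy at B3LYP-D3(BJ)/def2-SVP in the gas phase is 4.8 kcal/mol higher than counted from the separated molecules. The depth of the complex is no sharp number here: in a double-zeta basis close partners borrow each other's basis functions, and that lowers both the complex and the transition state by a few kcal/mol against the separated molecules.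

Next comes the level of theory. What happens to the barrier when the structures stay and only the method for the energy changes? Keeping the structures of the saddle point and of the minima on both sides as B3LYP-D3(BJ)/def2-SVP gave them, the barrier in electronic energy above the separated molecules in the gas phase is 17.5 kcal/mol at B3LYP-D3(BJ)/def2-SVP, 20.4 kcal/mol at M06-2X/6-31G(d), 15.8 kcal/mol at PBE0-D3(BJ)/def2-SVP, 21.5 kcal/mol at ωB97X-D/def2-SVP and 23.5 kcal/mol at ωB97M-V/def2-TZVP. Each alternative can also be held against the level that supplied the structures. Taking them one at a time, set against B3LYP-D3(BJ)/def2-SVP, M06-2X/6-31G(d)//B3LYP-D3(BJ)/def2-SVP raises the barrier, counted from the separated molecules, by 2.9 kcal/mol; both barriers are in electronic energy in the gas phase. Next, set against B3LYP-D3(BJ)/def2-SVP, PBE0-D3(BJ)/def2-SVP//B3LYP-D3(BJ)/def2-SVP lowers the barrier, counted from the separated molecules, by 1.7 kcal/mol; both barriers are in electronic energy in the gas phase. Finally, set against B3LYP-D3(BJ)/def2-SVP, ωB97X-D/def2-SVP//B3LYP-D3(BJ)/def2-SVP raises the barrier, counted from the separated molecules, by 4.0 kcal/mol; both barriers are in electronic energy in the gas phase.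

Where does the step lead? It ends in `CCC1=CCO[C@H](c2ccccc2Cl)C1`. The step has a reaction energy of -24.6 kcal/mol at ωB97M-V/def2-TZVP//B3LYP-D3(BJ)/def2-SVP in the gas phase, in electronic energy, between the minima at the two ends of the path. The path shows a reaction energy of -21.4 kcal/mol at B3LYP-D3(BJ)/def2-SVP in the gas phase, in electronic energy, between the minima at the two ends of the path.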